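The bonds that have to be made and broken carry their labels in the reaction as drawn: `CCC(C)(C)[C:1]#[CH:3].Cl[B:6](Cl)[Cl:5]>>CCC(C)(C)/[C:1](=[CH:3]/[B:6](Cl)Cl)[Cl:5]`. The step drawn here, read from left to right, is a haloboration of an alkyne, boron and the halogen adding to one side over four centres. C3-B6 and C1-Cl5 are the two bonds to form, and B6-Cl5 is the one to break. The alkyne is a terminal one: C3 carries one hydrogen, and C1 carries a quaternary carbon, which bears two methyl groups and an ethyl group. The other molecule is boron trichloride, in which B6 bears three chlorine atoms; Cl5 is one of these, and the other two carry no label. The new bonds pair the atoms across the two molecules: B6 bonds to C3, the carbon with the hydrogen, and Cl5 bonds to C1, the carbon with the quaternary neighbour. In the product, C3-C1 is drawn as a double bond where the alkyne has a triple bond. C1 now bears Cl5 and the quaternary carbon; C3 bears its hydrogen and a boron atom with two chlorine atoms. Across the double bond, B6 and Cl5 are drawn cis, and B6 stands trans to the quaternary carbon. In this class two molecules meet at the saddle point; its barriers here are measured from the separated molecules, at B3LYP-D3(BJ)/def2-SVP, on that level's own geometries and harmonic frequencies, each gas ideal at 1 atm, 298.15 K. A Gibbs free energy of activation adds to the electronic barrier the changes in zero-point energy, thermal enthalpy and, times minus the temperature, entropy. This step's barrier: 3.9 kcal/mol in electronic energy, 16.6 kcal/mol in free energy; the correction is +12.7 kcal/mol. Two molecules become one unit at the saddle point, so free motion turns into vibration: the entropy term alone comes to +12.4 kcal/mol. Counted over 59 of the class's steps, the correction has a median of +12.3 kcal/mol; the middle four fifths reach from +10.4 kcal/mol to +13.9 kcal/mol; the step told here lies inside that range. With 12.3 kcal/mol added, the electronic barrier met the barrier in free energy within 1.9 kcal/mol in at least four of five counted steps; the same serves for a further step of the class. On this step the rule predicts 16.2 kcal/mol, the calculation finds 16.6 kcal/mol, 0.4 kcal/mol away, inside the margin.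

How often such an estimate holds was counted on some computed cases of the class; for further cases it may hold less often.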